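A methoxy group on one vinyl arm, a fluorine on the other and a protonated carbonyl between them: that is what the drawing shows around the reacting atoms, `CO[C:1](C(=[OH+])[C:2](F)=[CH2:6])=[CH2:7]>>CO[C:1]1=C(O)[C+:2](F)[CH2:6][CH2:7]1`. The step drawn here, read from left to right, is a Nazarov cyclisation.

The reactant, `[CH2:6]=[C:2](F)C(=[OH+])[C:1](=[CH2:7])OC`, is a protonated divinyl ketone. As drawn, its positive charge stands on the carbonyl oxygen, which bears one hydrogen. The carbonyl carbon carries no label and is bonded to both C1 and C2. C1 bears the methoxy group and is double-bonded to the methylene end C7. C2 bears the fluorine and is double-bonded to the methylene end C6. C6 and C7 carry two hydrogens each and nothing else. These two methylene ends are the atoms that must meet: they are unconnected in the reactant, and they stand at the two ends of a chain of five carbons running C7, C1, carbonyl carbon, C2, C6.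

One new carbon-carbon bond is needed, C6-C7, and it is the only bond that forms. No bond breaks. C6-C2 drops to a single bond. C1-C7 drops to a single bond.

The product, `CO[C:1]1=C(O)[C+:2](F)[CH2:6][CH2:7]1`, has a new ring of five carbons, closed by C6-C7. C1 keeps the methoxy group and now has its double bond to the old carbonyl carbon, which bears a hydroxyl group. C2 keeps the fluorine and now carries the positive charge as drawn.

Geometries from B3LYP-D3(BJ)/def2-SVP; on them electronic energies in the gas phase, barriers from the reactant at its lowest located minimum. At B3LYP-D3(BJ)/def2-SVP this step's barrier is 21.1 kcal/mol, at ωB97M-V/def2-TZVP 20.1 kcal/mol: a move by -1.0 kcal/mol. Among the 130 steps of its class computed alike the median move is -1.2 kcal/mol; between -3.5 kcal/mol and +0.6 kcal/mol lie eight of ten: this step lies inside that span. A next step of this class computed alike: its barrier at B3LYP-D3(BJ)/def2-SVP plus the class's median, give or take 2.3 kcal/mol, is what to expect at ωB97M-V/def2-TZVP: it held in eight of ten or more of these steps. For this step too the sum came within the allowance: 19.9 kcal/mol, 0.2 kcal/mol from its barrier at ωB97M-V/def2-TZVP; taken as it is, the barrier at B3LYP-D3(BJ)/def2-SVP misses that at ωB97M-V/def2-TZVP by 1.0 kcal/mol; this step is one of the 130 steps counted.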